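On first seeing the structures, the forecaster thought of a ketene adding across a double bond within one molecule. Let me put those structures in front of you too. The open chain is `C[C:3](O/[CH:4]=[CH:7]\O)=[C:9]=O` and the closed product is `C[C@@:3]12O[C@@H:4]1[C@H:7](O)[C:9]2=O`. C9 is the ketene carbon that carries the oxygen. C3 is its neighbour, and it bears the methyl group and the ether oxygen. That ether oxygen leads on to C4, and C4 is double-bonded to C7, which carries the hydroxyl group.

What has to happen? C3-C4 forms and C7-C9 forms. C3-C9 drops to a single bond, and C4-C7 drops to a single bond. In the drawn product you find a ring of four carbons, C3, C4, C7 and C9, sharing an edge with a ring of three atoms made of C3, the ether oxygen and C4.

Now follow the forecaster, who had nothing but these drawings. The forecaster reasoned that C9 would be the carbon under attack. It reasoned that the oxygen on C4 could push electron density toward C7, so that C7 should be the attacking end. The contact between C7 and C9 was therefore expected to be the tighter of the two at the saddle point. The forecaster pictured the other closure as something the tether of a single oxygen atom would impose. What about the height of the climb? The forecaster argued that the cramped arrangement and the bending of the linear ketene should make the barrier a high one. The forecaster assumed that the distortion needed for the small fused ring would already be paid at the top. From that it concluded that the transition state should be late, with both new contacts fairly short.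

Now the calculation, and geometry comes before energy. Where does the tethered pair stand at the saddle point? The optimised structure has a C3-C4 distance of 2.00 Å at the transition state. On this distance, the forecast of 2.05 Å for C3-C4 was 0.05 Å too long, which counts as a hit. For scale, the closed molecule shows a C3-C4 distance of 1.49 Å at the product end of the path.

Turn to the other pair. Here the saddle point has a C7-C9 distance of 1.85 Å at the transition state. The forecast of 1.95 Å for C7-C9 was 0.10 Å too long, which counts as a hit. In the finished four-membered ring you find a C7-C9 distance of 1.56 Å at the product end of the path.

Lengths tell you where the atoms are; how much bonding is there already? A word on the measure: the bond orders are of Wiberg's kind, in the IAO basis and the charges are IAO charges, at B3LYP-D3(BJ)/def2-SVP. By that measure the saddle point shows C3-C4 with a bond order of 0.25 at the transition state and C7-C9 with a bond order of 0.53. The two bonds that are giving up their double character appear as C3-C9 with a bond order of 1.34 and C4-C7 with a bond order of 1.25. Counted against the whole change of each bond, C3-C4 has made 27% of its change in bond order, and C7-C9 has made 58% of its change in bond order. For the pair, the two forming bonds have made 42% of their change in bond order on average. As to where that places the saddle point on the way from chain to bicycle, the blind forecast that the transition state would be late does not hold: the transition state is central. And along the whole way, the path has a single stage.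

You may also ask how the charges on the two ketene carbons look. The chain starts from C9 with a charge of 0.36 e at the reactant end of the path and C3 with a charge of 0.02 e. At the top the same atoms are C9 with a charge of 0.26 e at the transition state and C3 with a charge of 0.11 e.

Only now do we need energies, and you need the convention: what follows is electronic energy at ωB97M-V/def2-TZVP on geometries from B3LYP-D3(BJ)/def2-SVP in the gas phase wherever nothing else is named, with each barrier counted from the minimum at the reactant end of the path. What does the closure return? The computed answer is a reaction energy of -8.9 kcal/mol in electronic energy between the minima at the two ends of the path at ωB97M-V/def2-TZVP//B3LYP-D3(BJ)/def2-SVP in the gas phase. How high is the climb? Two other functionals come ahead of the reference one. One of them yields a barrier in electronic energy above the minimum at the reactant end of the path at B3LYP-D3(BJ)/def2-SVP in the gas phase that comes to 28.4 kcal/mol. Another yields a barrier in electronic energy above the minimum at the reactant end of the path at M06-2X/def2-TZVP//B3LYP-D3(BJ)/def2-SVP in the gas phase that comes to 28.9 kcal/mol. The reference method arrives at a barrier in electronic energy above the minimum at the reactant end of the path at ωB97M-V/def2-TZVP//B3LYP-D3(BJ)/def2-SVP in the gas phase that comes to 27.7 kcal/mol. Set against that number, the blind forecast of 38.0 kcal/mol for the barrier in electronic energy above the minimum at the reactant end of the path at ωB97M-V/def2-TZVP//B3LYP-D3(BJ)/def2-SVP in the gas phase was 10.3 kcal/mol too high.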